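Which bonds change in this step, and what barrier does it have? As drawn in `C[N:8]([SiH3:3])[C:5](c1ccncc1)=[O:1]>>C/[N:8]=[C:5](\c1ccncc1)[O:1][SiH3:3]`, the reactant is an amide: N8 bears a methyl group and a silyl group, whose silicon atom Si3 carries three hydrogens, and N8 is also joined to the carbonyl carbon C5. Besides the carbonyl oxygen O1, C5 carries a pyridine ring, attached through the ring carbon opposite the ring nitrogen. As drawn, from left to right, this step is a 1,3-shift of a silyl group from nitrogen to oxygen. N8 and O1 both stand on C5, so the silyl group passes between two atoms that are each one bond from the same carbon. The Si3-N8 bond breaks and the Si3-O1 bond forms. N8-C5 rises to a double bond, and C5-O1 drops to a single bond. New in the product are the Si3-O1 bond and the N8-C5 double bond: O1 now bears the silyl group and is singly bonded to C5, while N8 has two neighbours in place of three, the methyl carbon and C5, and bears no silicon.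

Geometries from B3LYP-D3(BJ)/def2-SVP; on them electronic energies in the gas phase, barriers from the reactant at its lowest located minimum. The barrier of this step: 12.5 kcal/mol at B3LYP-D3(BJ)/def2-SVP; 12.0 kcal/mol at B3LYP-D3(BJ)/def2-TZVP; the move, -0.5 kcal/mol. For that change the class's median is -0.5 kcal/mol over 185 steps computed alike; eight of ten lie between -0.9 kcal/mol and -0.2 kcal/mol; this step lies inside that span. What carries over to a next step computed alike is the barrier at B3LYP-D3(BJ)/def2-SVP plus the class's median, with an allowance of 0.4 kcal/mol, as an estimate of the barrier at B3LYP-D3(BJ)/def2-TZVP: in the class itself that held for eight of ten or more of the steps. Two distances for this step: 0.5 kcal/mol between its barriers at B3LYP-D3(BJ)/def2-SVP and at B3LYP-D3(BJ)/def2-TZVP as they stand, 0.0 kcal/mol once the median is added (12.0 kcal/mol): the latter is within the allowance. The 185 steps counted include this step.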